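Two new bonds to make in `COC(=O)[C:5]#[N+:6][N-:8]C.c1coc([C:4]#[N:9])n1>>COC(=O)[c:5]1[n:6][n:8](C)[c:4](-c2ncco2)[n:9]1`: C5-N9 and N8-C4. No bond breaks outright: the computed order goes down in N6-N8, C5-N6 and N9-C4, and those atoms stay bonded in the product. C5 carries the ester group, N8 carries the methyl group, and C4 carries the five-membered ring of the nitrile partner. The new ring is C5, N6, N8, C4 and N9, five atoms as drawn.

As drawn, from left to right, this step is a 1,3-dipolar cycloaddition of a nitrile imine to a nitrile.

What is the barrier of this step? Which kind of energy does it use, and where does the count start? Every answer below belongs to one and the same saddle point.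

What follows is electronic energy at ωB97M-V/def2-TZVP on geometries from B3LYP-D3(BJ)/def2-SVP in the gas phase wherever nothing else is named, with each barrier counted from the separated molecules. On that footing the step has a 7.6 kcal/mol barrier in electronic energy above the separated molecules at ωB97M-V/def2-TZVP//B3LYP-D3(BJ)/def2-SVP in the gas phase.

Now the kinds of energy, one at a time. Zero-point energy is the vibrational energy that a molecule keeps even in its lowest vibrational state. With it included, the saddle point stands at an 8.3 kcal/mol barrier in electronic energy with zero-point energy above the separated molecules at ωB97M-V/def2-TZVP//B3LYP-D3(BJ)/def2-SVP in the gas phase. Enthalpy comes next, and the calculation has an 8.0 kcal/mol barrier in enthalpy above the separated molecules at ωB97M-V/def2-TZVP//B3LYP-D3(BJ)/def2-SVP in the gas phase. Free energy in the harmonic treatment comes out as a 21.0 kcal/mol barrier in free energy (harmonic, 1 atm) above the separated molecules at ωB97M-V/def2-TZVP//B3LYP-D3(BJ)/def2-SVP in the gas phase. Seen as a shift, going from electronic energy to free energy (harmonic, 1 atm) at B3LYP-D3(BJ)/def2-SVP in the gas phase raises the barrier, counted from the separated molecules, by 13.4 kcal/mol. The Grimme treatment of low modes yields a 21.8 kcal/mol barrier in free energy (low modes after Grimme, 1 atm) above the separated molecules at ωB97M-V/def2-TZVP//B3LYP-D3(BJ)/def2-SVP in the gas phase. With the other standard state, the harmonic treatment has a 19.1 kcal/mol barrier in free energy (harmonic, 1 M) above the separated molecules at ωB97M-V/def2-TZVP//B3LYP-D3(BJ)/def2-SVP in the gas phase. The Grimme treatment, on that same standard state, has a 19.9 kcal/mol barrier in free energy (low modes after Grimme, 1 M) above the separated molecules at ωB97M-V/def2-TZVP//B3LYP-D3(BJ)/def2-SVP in the gas phase.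

So far every count began at the separated molecules. How far apart do the two zeros lie? Counted from the complex of the two partners the barrier in electronic energy at B3LYP-D3(BJ)/def2-SVP in the gas phase is 6.5 kcal/mol higher than counted from the separated molecules. Keep basis-set superposition in mind: with a double-zeta basis, partners that sit close use each other's basis functions, so the complex and the saddle point both come out a few kcal/mol too low relative to the separated molecules.

And the barriers themselves, counted from the other zero? In electronic energy the step has a 12.3 kcal/mol barrier in electronic energy above the complex of the two partners at ωB97M-V/def2-TZVP//B3LYP-D3(BJ)/def2-SVP in the gas phase. With zero-point energy the same saddle point stands at a 12.4 kcal/mol barrier in electronic energy with zero-point energy above the complex of the two partners at ωB97M-V/def2-TZVP//B3LYP-D3(BJ)/def2-SVP in the gas phase. Enthalpy gives an 11.4 kcal/mol barrier in enthalpy above the complex of the two partners at ωB97M-V/def2-TZVP//B3LYP-D3(BJ)/def2-SVP in the gas phase. Harmonic free energy gives a 15.6 kcal/mol barrier in free energy (harmonic, 1 atm) above the complex of the two partners at ωB97M-V/def2-TZVP//B3LYP-D3(BJ)/def2-SVP in the gas phase. The Grimme treatment gives a 14.1 kcal/mol barrier in free energy (low modes after Grimme, 1 M) above the complex of the two partners at ωB97M-V/def2-TZVP//B3LYP-D3(BJ)/def2-SVP in the gas phase.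

Where does the step lead? The step shows a -82.7 kcal/mol reaction energy in electronic energy between the minima at the two ends of the path at B3LYP-D3(BJ)/def2-SVP in the gas phase. The path also has a -86.8 kcal/mol reaction energy in electronic energy between the minima at the two ends of the path at ωB97M-V/def2-TZVP//B3LYP-D3(BJ)/def2-SVP in the gas phase.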